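The reaction as drawn: `c1cc(c(cc1)C(=O)/C(C(=O)OCC)=C/Nc1ccc([C:2]#[CH:3])cc1)Cl.[N+:8](=[N:6]C1CCCCC1)=[N-:4]>>c1(C(=O)/C(C(OCC)=O)=C/Nc2ccc(-[c:2]3[cH:3][n:6]([n:8][n:4]3)C3CCCCC3)cc2)c(cccc1)Cl`. On the left stand the substrate and the cyclohexyl azide. The substrate has a benzene ring with a terminal alkyne on one side, C2 bonded to the ring and C3 carrying the hydrogen. At the opposite ring position sits an amino nitrogen, joined to a carbon-carbon double bond that bears an ester group and a chlorophenyl ketone. The azide is a chain of three nitrogens: N6 is bonded to the cyclohexyl ring, N8 carries the plus charge and N4 the minus charge. On the right, the alkyne carbons and the three nitrogens make up a new ring. C2 keeps the benzene ring, C3 keeps its hydrogen and N6 keeps the cyclohexyl ring. The new bonds are C3-N6 and C2-N4.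

In kind, the step is a cycloaddition of an azide to a terminal alkyne that gives the 1,4-triazole.

The forecaster saw the structures, the changing bonds, the method and the questions, and no number. The forecaster thought that distortion would make up the bulk of the barrier. It reasoned that the azide would have to bend and that the alkyne would have to bend at both carbons. The forecaster judged that an alkyl azide would not be strongly activated. It reasoned that the lone pair of the amino nitrogen would be pulled toward the ester and ketone groups, which would leave the alkyne only mildly perturbed. Conjugation with the benzene ring should lower the barrier slightly.

For the transition state, the forecaster expected both forming bonds to be long and close to each other in length. It reasoned that the terminal carbon C3 could approach more closely. The forecaster thought that the aryl group on C2 would stabilize developing charge and radical character there. The cyclohexyl group on N6 should resist this only somewhat. The forecaster concluded that C3-N6 would be slightly shorter than C2-N4.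

Both geometries and energies come from a neural network potential, OrbMol v2. The potential aims to copy ωB97M-V/def2-TZVPD. Energies and geometries both carry a correction from a small network trained on similar steps at the potential's target DFT level. The zero is the two partners' complex, in gas-phase electronic energy.

How high is the climb? The step needs a 23.3 kcal/mol barrier. The blind guess of 21.0 kcal/mol for the barrier ended up 2.3 kcal/mol too low. A single conformer and arrangement of the partners was followed, and a lower one may exist.

Over the whole step the calculation returns a -72.2 kcal/mol reaction energy, from start to end of the path.

Now the bonds themselves. The new ring in the product has C3-N6 of length 1.35 Å at the path's product end and C2-N4 measuring 1.36 Å at the path's product end.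

Bond orders (Wiberg) and charges stem from GFN2-xTB. The alkyne carbons show a C3-C2 bond order of 2.54 at the saddle point. The azide chain carries an N6-N8 bond order of 1.46 and an N8-N4 bond order of 2.10. The new contacts have a C3-N6 bond order of 0.27 and a C2-N4 bond order of 0.23.

In distance, the optimised structure shows C3-N6 of length 2.09 Å in the transition state. The forecast of 2.17 Å for C3-N6 lay 0.08 Å too long.

The contact at the aryl-bearing carbon comes out with C2-N4 of length 2.22 Å at the saddle point. The forecast of 2.23 Å for C2-N4 was 0.01 Å too long.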